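`CCO[CH2:1][C:3](=O)[CH:9]=[N+:8]=[N-:4]`

What happens in this step, bond by bond, and what do I make of its barrier?

Let's take it patiently, starting with the left side of the drawing. A carbonyl carbon, C3, stands between two neighbours. On one side is C1, a methylene carbon that bears an ethoxy group through its oxygen. On the other side is C9, which bears one hydrogen and the diazo group, made up of N8 and N4. The reaction as drawn is `CCO[CH2:1][C:3](=O)[CH:9]=[N+:8]=[N-:4]>>CCO[CH2:1][CH:9]=[C:3]=O.[N:8]#[N:4]`. As drawn, from left to right, this step is a Wolff rearrangement.

Look closely at the reactant's diazo end. C9 is joined to N8 by a double bond, N8 carries the formal positive charge, and N4, at the end of the chain, carries the formal negative charge. N8-N4 is drawn as a double bond, and C3-C9 as a single bond. The carbon chain runs C1, C3, C9, with C3 in the middle.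

Now count the changes: one bond forms and two bonds break. C9-N8 breaks, which frees N8 and N4 as a separate molecule, dinitrogen, and N8-N4 rises to a triple bond. C1-C3 breaks as well, and C1-C9 forms in the same step, so C1 and its ethoxy group change their point of attachment from C3 to C9. No bond between C1 and the ethoxy oxygen changes. C3-C9 rises to a double bond. The organic product is a ketene: C3 now bears only its oxygen and C9, with a double bond to each, while C9 bears its hydrogen and C1.

Both barriers are electronic energies in the gas phase, counted from the reactant at its lowest located minimum, on geometries from B3LYP-D3(BJ)/def2-SVP. -4.9 kcal/mol: by so much this step's barrier moves from B3LYP-D3(BJ)/def2-SVP, 45.1 kcal/mol, to B3LYP-D3(BJ)/def2-TZVP, 40.2 kcal/mol. In its class, 97 steps computed alike, the same change comes to -5.7 kcal/mol in the median and to between -6.3 kcal/mol and -4.9 kcal/mol in eight of ten: this step lies at the upper edge of that span. What to allow for on a next step of this class computed alike: 0.8 kcal/mol around the barrier at B3LYP-D3(BJ)/def2-SVP with the class's median added, as in eight of ten or more of these steps. Tried on this step: 39.4 kcal/mol expected, 40.2 kcal/mol found at B3LYP-D3(BJ)/def2-TZVP: off by 0.8 kcal/mol, inside the allowance.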